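The reaction is `CO[c:3]1o[cH:5][cH:1][cH:6]1.C=CC(=O)[CH:7]=[CH2:2]>>C=CC(=O)[C@@H:7]1[C@H:5]2O[C@:3](OC)([CH:6]=[CH:1]2)[CH2:2]1`. In the furan `CO[c:3]1[cH:6][cH:1][cH:5]o1` a methoxy group sits on C3, next to the ring oxygen, while C5, on the other side of that oxygen, carries only hydrogen. In the ketone `C=CC(=O)[CH:7]=[CH2:2]` the carbonyl carbon is attached to C7, C2 is the methylene end, and a second vinyl group hangs on the far side of the carbonyl. As drawn, C3-C2 forms and C5-C7 forms. C3-C6 drops to a single bond, C1-C5 drops to a single bond, C2-C7 drops to a single bond, and C6-C1 rises to a double bond. The reacting atoms form a ring of six atoms at the transition state, which is endo, with the ketone's carbonyl group s-cis to the reacting C2-C7 double bond.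

The forecaster reasoned that the methoxy group should push nucleophilic character toward C5. It reasoned that the carbonyl group should make C2 the electrophilic end of the alkene. To the forecaster the pairing drawn here was the mismatched one, so that part of the polar help would be lost and the barrier should sit above that of the other orientation. The forecaster thought that the endo arrangement would give a small part of this back. For the reaction energy the forecaster argued that the furan would give up its cyclic stabilisation on ring closure, so the release of energy should be limited.

A convention comes before any energy: unless something else is named, an energy here is an electronic energy at ωB97M-V/def2-TZVP on geometries from B3LYP-D3(BJ)/def2-SVP in the gas phase, and a barrier is counted from the separated molecules. For the climb to the saddle point the calculation gives a 15.9 kcal/mol barrier in electronic energy above the separated molecules at ωB97M-V/def2-TZVP//B3LYP-D3(BJ)/def2-SVP in the gas phase. The blind forecast of 19.0 kcal/mol for the barrier in electronic energy above the separated molecules at ωB97M-V/def2-TZVP//B3LYP-D3(BJ)/def2-SVP in the gas phase came out 3.1 kcal/mol too high. On the product side, the blind forecast of -13.0 kcal/mol for the reaction energy in electronic energy between the separate, relaxed molecules of the two sides at ωB97M-V/def2-TZVP//B3LYP-D3(BJ)/def2-SVP in the gas phase came out 5.0 kcal/mol too high.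

The starting point of the count can also be the complex, and the same saddle point then stands as a 19.4 kcal/mol barrier in electronic energy above the complex of the two partners at ωB97M-V/def2-TZVP//B3LYP-D3(BJ)/def2-SVP in the gas phase. At the level of the geometries, counted from the complex of the two partners the barrier in electronic energy at B3LYP-D3(BJ)/def2-SVP in the gas phase is 5.9 kcal/mol higher than counted from the separated molecules. Keep basis-set superposition in mind: with a double-zeta basis, partners that sit close use each other's basis functions, so the complex and the saddle point both come out a few kcal/mol too low relative to the separated molecules.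

The remaining variable is the level applied to fixed geometries: keeping the structures of the saddle point and of the minima on both sides as B3LYP-D3(BJ)/def2-SVP gave them, the barrier in electronic energy above the separated molecules in the gas phase is 11.7 kcal/mol at B3LYP-D3(BJ)/def2-SVP, 10.9 kcal/mol at B3LYP-D3(BJ)/6-31G(d), 18.1 kcal/mol at ωB97X-D/def2-TZVP and 15.9 kcal/mol at ωB97M-V/def2-TZVP. With the other double-zeta basis, set against B3LYP-D3(BJ)/def2-SVP, B3LYP-D3(BJ)/6-31G(d)//B3LYP-D3(BJ)/def2-SVP moves the barrier, counted from the separated molecules, by 0.8 kcal/mol, which counts as about the same, both in electronic energy in the gas phase. For the range-separated functional, set against B3LYP-D3(BJ)/def2-SVP, ωB97X-D/def2-TZVP//B3LYP-D3(BJ)/def2-SVP raises the barrier, counted from the separated molecules, by 6.4 kcal/mol, both in electronic energy in the gas phase.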